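I read this the way I read any scheme, starting at the reactant end of the path with two separate molecules and every bond as drawn. The scheme is `C[C:5](C)=[S+:4][O-:2].CCC[C:9]#[C:7]C>>CCC[C:9]1=[C:7](C)[O:2][S:4][C:5]1(C)C`. As drawn, from left to right, this step is a 1,3-dipolar cycloaddition of a sulfine (a thiocarbonyl oxide) to an alkyne.

In the left-hand molecule, C5 carries two methyl groups and a double bond to S4. S4 has a positive formal charge and carries O2, which has a negative formal charge. The other molecule has a triple bond between C9 and C7, with a methyl group on C7 and a propyl chain on C9. Neither C5 nor O2 has any bond to that molecule yet.

Now the right-hand side of the scheme. The atoms O2, S4, C5, C9 and C7 make up a five-membered ring. Two bonds form, C5-C9 and O2-C7. C7, the carbon with the methyl group, takes O2, and C9, the carbon with the propyl chain, takes C5. C5-S4 drops to a single bond. C9-C7, triple on the left, is double on the right. Both methyl groups stay on C5, and no atom is lost: everything on the left stands in the ring or on it on the right.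

That much any chemist can read from the drawing. The drawing leaves the energy cost open, and for that I turn to the calculation. Unless something else is named, an energy here is an electronic energy at B3LYP-D3(BJ)/def2-SVP in the gas phase, and a barrier is counted from the complex of the two partners. By bond order is meant the Wiberg bond order in the IAO basis, by charge the IAO charge. Take the atom pairs that must bond, C5 with C9 and O2 with C7: at 1% of the stretch of the path in which the bonds change the electronic energy at B3LYP-D3(BJ)/def2-SVP in the gas phase is 14.9 kcal/mol above the complex of the two partners, with C5-C9 at 2.69 Å (bond order 0.05), O2-C7 at 2.54 Å (0.05).

Anyone planning this reaction will look straight at the top of the climb. Where does the transition state lie? The transition state lies at 38% of the stretch of the path in which the bonds change. How high does it stand? The calculation gives a barrier of 24.4 kcal/mol in electronic energy above the complex of the two partners at B3LYP-D3(BJ)/def2-SVP in the gas phase. Beside it stands a barrier of 30.8 kcal/mol in electronic energy above the complex of the two partners at ωB97M-V/def2-TZVP//B3LYP-D3(BJ)/def2-SVP in the gas phase. How far have the two new bonds come there, going by bond order? The two forming bonds have made 31% of their change in bond order at the transition state, on average: by that measure (under 40% early, over 60% late) it is early; where it lies on the way, in per cent of the stretch, is another measure. The path has a single stage.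

Look again at C5 with C9 and O2 with C7: at 96% of the stretch of the path in which the bonds change the electronic energy at B3LYP-D3(BJ)/def2-SVP in the gas phase is 26.1 kcal/mol below the complex of the two partners, with C5-C9 at 1.63 Å (bond order 0.93), O2-C7 at 1.45 Å (0.97). The point at 96% of that stretch is not the path's end: its energy stands 20.1 kcal/mol above the minimum at the product end of the path. The calculation finds a reaction energy in electronic energy between the minima at the two ends of the path at B3LYP-D3(BJ)/def2-SVP in the gas phase that comes to -46.2 kcal/mol. The def2-SVP basis is too small for the bonds of oxidised sulfur. With the geometries unchanged, a better level, ωB97M-V/def2-TZVP, gives this step a reaction energy of -39.5 kcal/mol.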